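The forecaster could see the drawn structures and the list of bonds that change. It could see no energy, no length and no bond order from the calculation. The reaction as drawn is `[H]/[N:9]=[C:5](\C)N.C[N:3]([NH2:4])[CH3:8]>>C[N:3]=[CH2:8].C[C:5](N)([NH2:9])[NH2:4]`. Here partner A is `[H]/[N:9]=[C:5](\C)N`, which bears C5 and N9, and partner B is `C[N:3]([CH3:8])[NH2:4]`, which bears H8, N3, N4 and C8.

Reading the drawing, partner A has C5 joined to a methyl group, an amino group and N9, with a double bond from C5 to N9. Partner B has N3 carrying two carbons, C8 among them, and N4 as its amino end. One product is `[CH2:8]=[N:3]C`, and the other is `C[C:5](N)([NH2:9])[NH2:4]`, which carries three nitrogens on C5. Two bonds form and two break. N4 leaves N3 and bonds to C5: the N4-C5 bond forms and the N3-N4 bond breaks. H8 leaves C8 for N9: the C8-H8 bond breaks and the H8-N9 bond forms. In the same step, C5-N9 drops to a single bond and C8-N3 rises to a double bond. The transition state is a ring of six atoms: N3, N4, C5, N9, H8 and C8.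

The forecaster reasoned that C5 would be electron rich and reluctant to accept a third nitrogen. It expected a cost for disrupting the conjugation between the amino group and the double bond. The forecaster judged the methyl carbon-hydrogen bond to be strong and, mistakenly, unactivated: the bond is α to N3, whose lone pair weakens it. It reasoned that breaking that bond and the weak nitrogen-nitrogen bond in one transition state would be costly. It thought a mismatch of polarity would add to the barrier. The forecaster inferred one figure for the barrier from these costs. The forecaster pictured a central transition state. It expected H8 to stand midway between C8 and N9. It expected N3-N4 to be stretched and still unbroken at that point.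

Now the calculation. What follows is electronic energy at M06-2X/def2-TZVP on geometries from B3LYP-D3(BJ)/def2-SVP in the gas phase wherever nothing else is named, with each barrier counted from the separated molecules. One figure for the climb comes to a 60.7 kcal/mol barrier in electronic energy above the separated molecules at B3LYP-D3(BJ)/def2-SVP in the gas phase. The main figure for the climb is a 64.9 kcal/mol barrier in electronic energy above the separated molecules at M06-2X/def2-TZVP//B3LYP-D3(BJ)/def2-SVP in the gas phase. The blind forecast of 41.0 kcal/mol for the barrier in electronic energy above the separated molecules at M06-2X/def2-TZVP//B3LYP-D3(BJ)/def2-SVP in the gas phase was 23.9 kcal/mol too low. For the step as a whole, the calculation has a -12.0 kcal/mol reaction energy in electronic energy between the separate, relaxed molecules of the two sides at M06-2X/def2-TZVP//B3LYP-D3(BJ)/def2-SVP in the gas phase.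

Where does the climb go? The electronic distortion energy of partner B at B3LYP-D3(BJ)/def2-SVP in the gas phase, 61.5 kcal/mol, is larger than that of partner A, 35.5 kcal/mol. Against those costs stands an electronic interaction energy of -36.3 kcal/mol between the two distorted partners at the transition state at B3LYP-D3(BJ)/def2-SVP in the gas phase. On the frontier orbitals, the gap from the HOMO of partner B to the LUMO of partner A at B3LYP-D3(BJ)/def2-SVP, 6.8 eV, is smaller than the gap from the HOMO of partner A to the LUMO of partner B at B3LYP-D3(BJ)/def2-SVP, 7.6 eV.

The transition state itself has a single imaginary frequency of 471i cm-1. In that motion, C8-H8 makes up 69% of the stretching of the four forming and breaking bonds in the imaginary mode, and N3-N4 makes up 1% of the stretching of the four forming and breaking bonds in the imaginary mode.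

Next come the atoms of the ring. At the new bond to C5, the optimised structure has N4-C5 at 1.65 Å at the transition state and then N4-C5 at 1.48 Å at the product end of the path. On the carbon side of the hydrogen, the bond runs from C8-H8 at 1.10 Å at the reactant end of the path to C8-H8 at 1.66 Å at the transition state. Across to the nitrogen, the computed geometry has H8-N9 at 1.15 Å. The forecast of 1.35 Å for H8-N9 was 0.20 Å too long. Between the two nitrogens, the path runs from N3-N4 at 1.42 Å at the reactant end of the path to N3-N4 at 1.48 Å at the transition state. The forecast of 1.95 Å for N3-N4 was 0.47 Å too long.

Bonding and charge come next. Bond orders are Wiberg bond orders in the IAO basis and charges are IAO charges, at B3LYP-D3(BJ)/def2-SVP. The bond order of N3-N4 at the transition state, 0.93, is larger than that of C8-H8, 0.32. For the amino nitrogen, the calculation has a charge of -0.47 e on N4 at the reactant end of the path and then a charge of -0.17 e on N4 at the transition state. The carbon that gives up its hydrogen has a charge of -0.27 e on C8 at the reactant end of the path and then a charge of -0.57 e on C8 at the transition state.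

How far has each bond come? For the bond to C5, N4-C5 has covered 73% of the way to its product bond order. At the hydrogen, H8-N9 has covered 69% of the way to its product bond order, and C8-H8 has covered 67% of the way to its product bond order. Between the nitrogens, N3-N4 has covered 9% of the way to its product bond order. The four forming and breaking bonds have made 55% of their change in bond order on average. The blind forecast that the transition state would be central holds: the transition state is central.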